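`C/[C:9](=[CH:2]/[C:7](c1c(F)c(F)c(F)c(F)c1F)=[O:1])[O:5][SiH3:8]`

Note to self, reading the drawing: a silyl group is on O5, a methyl group and O5 are on C9, a single hydrogen is on C2, and O1 and a pentafluorophenyl ring are on C7, all in `C/[C:9](=[CH:2]/[C:7](c1c(F)c(F)c(F)c(F)c1F)=[O:1])[O:5][SiH3:8]>>C[C:9](/[CH:2]=[C:7](/c1c(F)c(F)c(F)c(F)c1F)[O:1][SiH3:8])=[O:5]`.

As drawn, from left to right, this step is a 1,5-shift of a silyl group between the two oxygens of a silyl enol ether of a 1,3-dicarbonyl compound.

The reactant is a silyl enol ether at one end and an aryl ketone at the other. C9 is the enol carbon: it holds the methyl group, the silylated oxygen O5 and a double bond to C2. C2 is the one carbon between the two oxygen-bearing carbons, and its hydrogen is its sole substituent. C7 is the ketone carbon, double-bonded to O1 and single-bonded to C2 and to the ring. Along the chain the atoms are O5, C9, C2, C7, O1: five atoms, with an oxygen at each end. Si8 is bonded to O5 and carries three hydrogens besides. O1 has no bond beyond its double bond to C7. The aryl ring has fluorine on all five free positions, and its remaining ring carbon is joined to C7. Reactant and product are isomers.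

Now the bonds. O1-Si8 forms. O5-Si8 breaks. Silicon is the one atom that changes partner. The other four bonds change order along the chain. C7-C2 rises to a double bond. C9-O5 rises to a double bond. O1-C7 drops to a single bond. C2-C9 drops to a single bond. No bond to the methyl group, to the hydrogen on C2, to the hydrogens on silicon or within the fluorinated ring changes.

New in the product: a ketone at C9, with O5 as its carbonyl oxygen and the methyl group on the same carbon, and a silyl enol ether at C7, where O1 now bears Si8.

In this class one molecule passes through the saddle point; level, geometries and harmonic frequencies: B3LYP-D3(BJ)/def2-SVP; an ideal gas, 298.15 K, 1 atm; barriers count from the reactant at its lowest located minimum. A Gibbs free energy of activation adds to the electronic barrier the changes in zero-point energy, thermal enthalpy and, times minus the temperature, entropy. The barrier goes from 5.6 kcal/mol in electronic energy to 6.9 kcal/mol in free energy: by +1.3 kcal/mol. One molecule keeps its translation and nearly all its rotation: the entropy term alone comes to +2.0 kcal/mol. Four in five of 106 counted reactions of the class show a correction from +0.4 kcal/mol to +2.2 kcal/mol, median +1.2 kcal/mol; here it lies inside that range. What to try on a further reaction of the class: add 1.2 kcal/mol, allow a margin of 1.0 kcal/mol; at least four cases in five stayed inside that. This reaction's own sum, 6.8 kcal/mol, misses the computed 6.9 kcal/mol by 0.1 kcal/mol: inside the margin.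

How often such an estimate holds was counted on some computed cases of the class; for further cases it may hold less often.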